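In `[F:5][C:4][F:7].Fc1cccc([C:3]#[C:2]C(F)(F)F)c1>>Fc1cccc([C:3]2=[C:2](C(F)(F)F)[C@@:4]2([F:5])[F:7])c1` the bonds to be made are C4-C3 and C4-C2, and the bond given up is one of the three between C3 and C2, drawn triple on the left and double on the right. The step drawn here, read from left to right, is an addition of a singlet carbene to an alkyne (a cyclopropene forms). One reactant, `[F:5][C:4][F:7]`, is difluorocarbene: C4 is a neutral carbon with two bonds, to F5 and F7, and no other neighbour. The other reactant, `Fc1cccc([C:3]#[C:2]C(F)(F)F)c1`, is an alkyne whose two carbons carry different groups. C3 is bonded to a benzene ring, and that ring has a fluorine atom meta to C3's point of attachment. C2 is bonded to the carbon of a trifluoromethyl group. Each alkyne carbon has two neighbours, the other alkyne carbon and its substituent, and neither bears a hydrogen atom. In the product, `Fc1cccc([C:3]2=[C:2](C(F)(F)F)[C:4]2([F:5])[F:7])c1`, C2, C3 and C4 form a three-membered ring. C4 now bears four single bonds: two to fluorine and two within the ring. C2 and C3 are joined by the ring's double bond, and each has a single bond to C4 beside its aryl or trifluoromethyl substituent. Gas phase, electronic energies, barriers from the separated molecules; the geometries come from B3LYP-D3(BJ)/def2-SVP. +7.3 kcal/mol: by so much this step's barrier moves from B3LYP-D3(BJ)/def2-SVP, 5.7 kcal/mol, to ωB97M-V/def2-TZVP, 13.0 kcal/mol. Its class, 82 steps computed alike, has a median of +6.8 kcal/mol for that change, with eight of ten from +5.7 kcal/mol to +7.5 kcal/mol: this step lies inside that span. For a next step of this class computed alike, add the class's median to its barrier at B3LYP-D3(BJ)/def2-SVP and allow 1.1 kcal/mol either way for the barrier at ωB97M-V/def2-TZVP: eight of ten or more of the counted steps lay inside. This step's own barriers, 5.7 kcal/mol at B3LYP-D3(BJ)/def2-SVP and 13.0 kcal/mol at ωB97M-V/def2-TZVP, differ by 7.3 kcal/mol; once the median is added the distance is 0.5 kcal/mol (the sum: 12.5 kcal/mol): within the allowance. This step does not belong to the 82 steps counted.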